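`Clc1ccc([C:8]#[N+:9][S-:4])cc1.c1csc([C:5]#[CH:1])c1`

Bonds to make: C8-C5 forms, joining the carbon of the sulfur-bearing partner to the substituted alkyne carbon, and S4-C1 forms, joining the sulfur to the alkyne carbon that carries hydrogen. In the same step, C8-N9 drops to a double bond and C5-C1 drops to a double bond.

Now the molecules. One partner is para-chlorobenzonitrile sulfide, `Clc1ccc([C:8]#[N+:9][S-:4])cc1`. Its reacting chain runs C8, N9, S4: C8 is triple-bonded to N9, and N9 is single-bonded to S4. N9 carries the formal plus charge and S4 the formal minus charge. C8 has one substituent, a phenyl ring with a chlorine para to the point of attachment.

The other partner is ethynylthiophene, `c1csc([C:5]#[CH:1])c1`. C5 and C1 are its two alkyne carbons. C5 bears a thiophene ring, attached through the ring carbon next to the ring sulfur, and C1 bears one hydrogen.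

The product is `Clc1ccc(-[c:8]2[n:9][s:4][cH:1][c:5]2-c2cccs2)cc1`. Walking round its new ring gives C8, N9, S4, C1, C5 and back to C8. The new ring is an isothiazole with five ring atoms, and the formal charges of the starting chain are gone from the drawing.

The groups stay where they started. The chlorophenyl ring remains on C8, whose ring neighbours are now N9 and C5. The thiophene ring remains on C5, between C8 and C1. The hydrogen remains on C1, next to S4. So the two aryl rings end up on neighbouring carbons of the isothiazole, and the chlorine stays para on its phenyl ring.

59 reactions that we have computed ourselves make up a card of this reaction's class: each, as drawn, a 1,3-dipolar cycloaddition of a nitrile sulfide to an alkyne, each with a path that joins its two ends; all of them are computed here along the path that bonds the substituted carbon of the alkyne to the carbon end of the dipole, and vary in the group on the nitrile sulfide's carbon and in the group on the triple bond; the same holds of this reaction, which is not one of them. The level is ωB97M-V/def2-TZVP//B3LYP-D3(BJ)/def2-SVP in the gas phase, the energies are electronic, and a barrier counts from the separated molecules. From 5.0 kcal/mol to 13.3 kcal/mol run the middle eight tenths of the card's barriers; their median, 6.8 kcal/mol, is what the card estimates for this reaction. How far such an estimate carries, the members show: left out in turn and given the median of the others, they are missed by 3.2 kcal/mol on the mean; for 37% of them the estimate lies within two kcal/mol. This reaction's calculated barrier is 9.7 kcal/mol. This barrier lies inside the span in which eight of ten of the card's barriers lie. The estimate is 2.9 kcal/mol too low; this miss is about as large as the card's mean error, 3.2 kcal/mol. At the saddle point, C8-C5 measures 2.31 Å to 2.45 Å in eight of ten of the card's reactions; the estimate, their median, is 2.40 Å, the calculated length 2.43 Å, 0.03 Å apart; S4-C1 measures 2.55 Å to 2.75 Å in eight of ten of the card's reactions; the estimate, their median, is 2.65 Å, the calculated length 2.49 Å, 0.16 Å apart. Of the two forming bonds, estimate and calculation have the same one as the longer: S4-C1. The saddle point is early, judged by how far the bond changes have come.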